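Three bonds must change in `CN(C)[CH2:6][CH2:4][N+:9](C)(C)[O-:2]>>CN(C)[CH:6]=[CH2:4].C[N:9](C)[OH:2]`: H6-O2 forms, and H6-C6 and C4-N9 break. As drawn, from left to right, this step is a Cope elimination. The single reactant, `CN(C)[CH2:6][CH2:4][N+:9](C)(C)[O-:2]`, is an amine oxide. N9 bears a formal positive charge, two methyl groups, the methylene carbon C4 and the oxygen O2, which carries a formal negative charge. C4 is joined to a second methylene carbon, C6, which carries a dimethylamino group and, as one of its two hydrogens, H6. The atoms O2, N9, C4, C6 and H6 lie in one connected chain, with O2 and H6 at its two ends. Two molecules result. In the enamine `[CH2:4]=[CH:6]N(C)C`, C6-C4 rises to a double bond; C4, now free of nitrogen, is a terminal methylene carbon, and C6 bears one hydrogen. In the hydroxylamine `C[N:9](C)[OH:2]`, N9 is neutral and bears O2, now a hydroxyl oxygen carrying the former H6. Electronic energies in the gas phase, barriers from the reactant at its lowest located minimum; both levels on geometries from B3LYP-D3(BJ)/def2-SVP. 19.4 kcal/mol at B3LYP/def2-SVP, 20.1 kcal/mol at B3LYP-D3(BJ)/def2-SVP: this step's barrier moves by +0.7 kcal/mol between the two. In its class, 58 steps computed alike, the same change comes to +0.6 kcal/mol in the median and to between -0.2 kcal/mol and +1.3 kcal/mol in eight of ten: this step lies inside that span. Here the allowance outweighs the class's median move, +0.6 kcal/mol; take the barrier at B3LYP/def2-SVP of a next step computed alike and add the median of its class; the barrier at B3LYP-D3(BJ)/def2-SVP should lie within 0.8 kcal/mol of that: it held in eight of ten or more of these steps. With nothing added this step's barriers at B3LYP/def2-SVP and at B3LYP-D3(BJ)/def2-SVP lie 0.7 kcal/mol apart; adding the median gives 20.0 kcal/mol and leaves 0.1 kcal/mol: within the allowance. The 58 steps counted include this step. On the same geometries the more reliable ωB97M-V/def2-TZVP gives this step a barrier of 27.9 kcal/mol.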